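How does this molecule get from a carbon-sulfur link to a carbon-nitrogen link, and how high is the barrier on the way?

Good question, and it is best taken slowly. Begin at the reactant end of the path, with every bond as drawn on the left of this reaction: `CC(C)(C)O[C:1](=[CH2:2])[CH2:8][S:9][C:6]#[N:5]>>CC(C)(C)O[C:1]([CH2:2][N:5]=[C:6]=[S:9])=[CH2:8]`. Read that left side atom by atom. C1 carries the oxygen of the tert-butoxy group and has two carbon neighbours. C2 is a methylene end, joined to C1 by a double bond. C8 is a methylene group, joined to C1 by a single bond and bonded to S9. S9 in turn is bonded to C6, and C6 is joined to N5 by a triple bond. So the chain runs C2, C1, C8, S9, C6, N5, and its two ends are C2 and N5.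

Now read the right side. N5 is bonded to C2 there, and S9 has lost C8, so that S9 ends the chain, double bonded to C6. So N5-C2 forms and S9-C8 breaks. Around them, C1-C2 drops to a single bond, C8-C1 rises to a double bond, C6-S9 rises to a double bond, and N5-C6 goes from triple to double. At the transition state the reacting atoms form a ring of six atoms.

As drawn, from left to right, this step is a [3,3]-sigmatropic rearrangement of an allylic cyanate or thiocyanate to an isocyanate or isothiocyanate.

Two conventions for what comes. For every energy here, energies are given in electronic energy at B3LYP-D3(BJ)/def2-SVP in the gas phase, unless something else is named, and a barrier is counted from the minimum at the reactant end of the path. Likewise, bond orders are Wiberg bond orders in the IAO basis.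

Keep your eye on N5-C2 and S9-C8 from here on. In the calculation, at 1% of the stretch of the path in which the bonds change the electronic energy at B3LYP-D3(BJ)/def2-SVP in the gas phase is 7.1 kcal/mol above the minimum at the reactant end of the path, with N5-C2 at 2.78 Å (bond order 0.02), S9-C8 at 1.97 Å (0.86).

Where does the transition state lie? The transition state comes at 50% of the stretch of the path in which the bonds change. And how do N5-C2 and S9-C8 stand there? At 50% of the stretch of the path in which the bonds change the electronic energy at B3LYP-D3(BJ)/def2-SVP in the gas phase is 22.2 kcal/mol above the minimum at the reactant end of the path, with N5-C2 at 2.10 Å (bond order 0.34), S9-C8 at 2.64 Å (0.30). The climb to that saddle point is a barrier of 22.2 kcal/mol in electronic energy above the minimum at the reactant end of the path at B3LYP-D3(BJ)/def2-SVP in the gas phase. Right beside it stands a barrier of 31.3 kcal/mol in electronic energy above the minimum at the reactant end of the path at ωB97M-V/def2-TZVP//B3LYP-D3(BJ)/def2-SVP in the gas phase.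

Do the two bonds change together, or one after the other? Along the path N5-C2 lags behind S9-C8. Each bond has its own mark on the way: S9-C8 is half changed at 36% of the stretch of the path in which the bonds change, and N5-C2 is half changed at 59% of that stretch. Along the path the bonds change in one stage.

Now look at N5-C2 and S9-C8 once more, towards the close of the stretch. At 99% of the stretch of the path in which the bonds change the electronic energy at B3LYP-D3(BJ)/def2-SVP in the gas phase is 3.7 kcal/mol above the minimum at the reactant end of the path, with N5-C2 at 1.50 Å (bond order 0.91), S9-C8 at 3.20 Å (0.02).

At 99% of that stretch the path is not yet at its end: the energy there lies 13.9 kcal/mol above the minimum at the product end of the path. For the whole step, the calculation gives a -10.2 kcal/mol reaction energy in electronic energy between the minima at the two ends of the path at B3LYP-D3(BJ)/def2-SVP in the gas phase. B3LYP-D3(BJ)/def2-SVP puts this step's reaction energy too low: on the same geometries ωB97M-V/def2-TZVP gives -1.9 kcal/mol.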